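What has to happen for `CC(=O)OC[C:1](COC/[CH:5]=[CH:2]/[CH:7]=[CH2:8])=[CH2:9]>>CC(=O)OC[C@@:1]12COC[C@@H:5]1[CH:2]=[CH:7][CH2:8][CH2:9]2` to go, and how high is the barrier?

Two bonds have to be made, C8-C9 and C5-C1. None has to break outright, but four others change their order: C7-C2 rises to a double bond, and C8-C7, C2-C5 and C9-C1 each drop to a single bond.

Now see where these atoms stand in the reactant. C5, C2, C7 and C8 form a run of four carbons, with double bonds at C2-C5 and C8-C7 and a single bond at C7-C2 in the middle. That run is a diene, and C5 and C8 are its ends. C1 and C9 are the two carbons of a third double bond, and C9 is a methylene end. C1 carries two substituents: a methylene bearing the acetate, and a methylene leading to the ether oxygen. From that oxygen a second methylene leads to C5. So the diene and the C9-C1 double bond belong to one molecule, and a link of three atoms joins C1 to C5.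

Read the new bonds against that link. The new C5-C1 bond closes a ring of C1, the methylene, the oxygen, the second methylene and C5: five atoms, a tetrahydrofuran ring as drawn. The new C8-C9 bond closes a ring of C1, C5, C2, C7, C8 and C9: six atoms. The two rings share the C5-C1 bond, so the product is a fused bicycle. Of its carbon-carbon bonds, one double bond remains, C7-C2, inside the six-membered ring. C1 ends up with four carbon neighbours, and the acetate is drawn the same on both sides. This is an intramolecular Diels-Alder reaction, and all six bond changes belong to the same step.

That leaves the height of the barrier.

Energies are electronic, at B3LYP-D3(BJ)/def2-SVP; the barrier is counted from the minimum at the reactant end of the path; each number in a solvent rests on single points at the gas-phase geometries and is set against the gas phase; 0.5 kcal/mol or less counts as about the same.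

In the calculation, this ring closure has a barrier of 16.7 kcal/mol in the gas phase.

In acetonitrile the conductor-like model raises the barrier by 0.3 kcal/mol and SMD raises it by 0.1 kcal/mol: both count as about the same as in the gas phase.

In toluene the conductor-like model raises the barrier by 0.2 kcal/mol and SMD leaves it unchanged to the tenth of a kcal/mol: both count as about the same as in the gas phase.

In the conductor-like model the barrier comes out about the same in acetonitrile and in toluene: 0.1 kcal/mol apart.

Charges are IAO charges.

The labelled atoms are, as drawn, C5 and C8 at the ends of the diene, C2 and C7 inside it, and C1 and C9 on the third double bond; at them C8-C9 and C5-C1 form, C7-C2 rises to a double bond, and C8-C7, C2-C5 and C9-C1 drop to single bonds.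

At the transition state the labelled atoms bear about as much charge, signs aside, as at the reactant end of the path.

In every 100 steps computed alike whose labelled atoms bear about as much charge, signs aside, at the transition state, acetonitrile in the conductor-like model lowers the barrier in 46, raises it in 18 and leaves it about the same in 36: this step belongs to the 36 with about the same barrier; in SMD acetonitrile leaves this step's barrier about the same.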